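How high is the barrier of this step, and how far does that number differ from one level of theory to another?

Let us begin with the drawing: `C/[N:2]=[N+:3](\C)[N-:6]C.C1C[CH:8]=[CH:4]O1>>C[N:2]1[N:3](C)[N:6](C)[C@H:4]2OCC[C@@H:8]12`. In the chain of three nitrogens, each of N2, N3 and N6 carries one methyl group, with the formal positive charge on N3 and the formal negative charge on N6. The other partner is a five-membered ring holding one oxygen. In that ring, C4 is bonded to the oxygen, C8 is bonded to a methylene group, and C8 and C4 share the double bond. In the product, N2 is bonded to C8 and N6 to C4, so two bonds form. A new five-membered ring of N2, N3, N6, C4 and C8 is fused to the oxygen ring at the C8-C4 bond.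

As drawn, from left to right, this step is a 1,3-dipolar cycloaddition of an azimine to an alkene.

The saddle point and the minima on both sides were optimised at B3LYP-D3(BJ)/def2-SVP, and at that saddle point the reacting atoms form a ring of five atoms, in the endo arrangement. Every other level in this answer is a single point on those geometries. What is the barrier at the geometry's own level, and what does each other level give for the barrier and the reaction energy?

Unless the sentence names something else, read every energy as electronic energy at B3LYP-D3(BJ)/def2-SVP in the gas phase and every barrier as measured from the separated molecules.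

At the geometry's own level, the step has a barrier of 17.3 kcal/mol at B3LYP-D3(BJ)/def2-SVP in the gas phase, in electronic energy, above the separated molecules. Across the whole step comes a reaction energy of -35.5 kcal/mol at B3LYP-D3(BJ)/def2-SVP in the gas phase, in electronic energy, between the separate, relaxed molecules of the two sides.

Now change the basis set alone. The step then has a barrier of 22.0 kcal/mol at B3LYP-D3(BJ)/def2-TZVP//B3LYP-D3(BJ)/def2-SVP in the gas phase, in electronic energy, above the separated molecules. The same single point puts the two sides at a reaction energy of -27.0 kcal/mol at B3LYP-D3(BJ)/def2-TZVP//B3LYP-D3(BJ)/def2-SVP in the gas phase, in electronic energy, between the separate, relaxed molecules of the two sides. In terms of the shift, going from B3LYP-D3(BJ)/def2-SVP to B3LYP-D3(BJ)/def2-TZVP//B3LYP-D3(BJ)/def2-SVP, in electronic energy in the gas phase, raises the barrier, counted from the separated molecules, by 4.7 kcal/mol.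

What happens with a second functional on the basis set of the optimisation? This single point yields a barrier of 16.6 kcal/mol at PBE0-D3(BJ)/def2-SVP//B3LYP-D3(BJ)/def2-SVP in the gas phase, in electronic energy, above the separated molecules. For the whole step it yields a reaction energy of -42.6 kcal/mol at PBE0-D3(BJ)/def2-SVP//B3LYP-D3(BJ)/def2-SVP in the gas phase, in electronic energy, between the separate, relaxed molecules of the two sides. Set beside the starting value, going from B3LYP-D3(BJ)/def2-SVP to PBE0-D3(BJ)/def2-SVP//B3LYP-D3(BJ)/def2-SVP, in electronic energy in the gas phase, moves the barrier, counted from the separated molecules, by 0.7 kcal/mol: the two values count as about the same.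

Let that second functional now take the other basis set. The saddle point then stands at a barrier of 20.6 kcal/mol at PBE0-D3(BJ)/def2-TZVP//B3LYP-D3(BJ)/def2-SVP in the gas phase, in electronic energy, above the separated molecules. The two sides come out at a reaction energy of -35.3 kcal/mol at PBE0-D3(BJ)/def2-TZVP//B3LYP-D3(BJ)/def2-SVP in the gas phase, in electronic energy, between the separate, relaxed molecules of the two sides. As a shift, going from B3LYP-D3(BJ)/def2-SVP to PBE0-D3(BJ)/def2-TZVP//B3LYP-D3(BJ)/def2-SVP, in electronic energy in the gas phase, raises the barrier, counted from the separated molecules, by 3.3 kcal/mol.

Two levels remain, and they share a third basis set, each with a functional of its own. The first of them assigns the step a barrier of 20.9 kcal/mol at M06-2X/6-311+G(d,p)//B3LYP-D3(BJ)/def2-SVP in the gas phase, in electronic energy, above the separated molecules. Its value for the two sides is a reaction energy of -39.3 kcal/mol at M06-2X/6-311+G(d,p)//B3LYP-D3(BJ)/def2-SVP in the gas phase, in electronic energy, between the separate, relaxed molecules of the two sides. Here, going from B3LYP-D3(BJ)/def2-SVP to M06-2X/6-311+G(d,p)//B3LYP-D3(BJ)/def2-SVP, in electronic energy in the gas phase, raises the barrier, counted from the separated molecules, by 3.6 kcal/mol.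

The last level assigns the step a barrier of 22.4 kcal/mol at ωB97X-D/6-311+G(d,p)//B3LYP-D3(BJ)/def2-SVP in the gas phase, in electronic energy, above the separated molecules. Its value for the two sides is a reaction energy of -38.4 kcal/mol at ωB97X-D/6-311+G(d,p)//B3LYP-D3(BJ)/def2-SVP in the gas phase, in electronic energy, between the separate, relaxed molecules of the two sides. Finally, going from B3LYP-D3(BJ)/def2-SVP to ωB97X-D/6-311+G(d,p)//B3LYP-D3(BJ)/def2-SVP, in electronic energy in the gas phase, raises the barrier, counted from the separated molecules, by 5.1 kcal/mol.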